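Take nothing on trust, and begin with what the drawing itself shows, at the reactant end of the path, where every bond still stands as drawn: `O=C[C:2](C=O)=[S+:5][O-:4].CS[CH:3]=[CH2:8]>>CS[C@@H:3]1[C:2](C=O)(C=O)[S:5][O:4][CH2:8]1`.

The step drawn here, read from left to right, is a 1,3-dipolar cycloaddition of a sulfine (a thiocarbonyl oxide) to an alkene.

The left partner is `O=C[C:2](C=O)=[S+:5][O-:4]`. Its C2 carries two formyl groups and is double-bonded to S5, and S5 in turn carries O4, with a formal positive charge on S5 and a formal negative charge on O4. The right partner is `[CH2:8]=[CH:3]SC`. Its C3 bears the methylthio group and is double-bonded to the methylene end, C8.

Now read the product, `CS[C@H:3]1[CH2:8][O:4][S:5][C:2]1(C=O)C=O`. It holds a five-membered ring made of C2, C3, C8, O4 and S5, with both formyl groups still on C2 and the methylthio group still on C3. Two new bonds are needed to make that ring: C2-C3 forms, and O4-C8 forms. C2-S5 drops to a single bond, and so does C3-C8. The transition state in the calculation is endo, with C2, C3, C8, O4 and S5 forming its ring of five atoms.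

The drawing says where the atoms end up and stops there. Everything else has to come from the calculation, so the terms of the account go down here. What follows is electronic energy at B3LYP-D3(BJ)/def2-SVP in the gas phase, with each barrier counted from the complex of the two partners, wherever nothing else is named. Charges are IAO charges and bond orders are Wiberg bond orders in the IAO basis.

How far apart do C2 and C3 stand on the path, and O4 and C8? 26% into the stretch of the path in which the bonds change, the electronic energy at B3LYP-D3(BJ)/def2-SVP in the gas phase stands at 13.4 kcal/mol above the complex of the two partners; C2-C3 is 2.88 Å long (bond order 0.10), O4-C8 is 1.89 Å long (0.42).

Where does the transition state lie? The transition state is reached at 33% of the stretch of the path in which the bonds change. Judged by how far the bond changes have come at the transition state, 36% on average (under 40% early, over 60% late), the transition state is early; the per cent of the stretch says where it lies on the way, which is another measure.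

How high does it stand? The calculation gives a 14.6 kcal/mol barrier above the complex of the two partners, in electronic energy at B3LYP-D3(BJ)/def2-SVP in the gas phase. Beside it stands a 23.2 kcal/mol barrier above the complex of the two partners, in electronic energy at ωB97M-V/def2-TZVP//B3LYP-D3(BJ)/def2-SVP in the gas phase.

Does one of the two new bonds move first, or do both move at once? Along the path O4-C8 changes before C2-C3. Pin that down bond by bond: O4-C8 is half changed at 30% of the stretch of the path in which the bonds change, and C2-C3 is half changed at 74% of that stretch. Along the path the bonds change in one stage.

What do the distances say at the mark reached by C2-C3? 74% into the stretch of the path in which the bonds change, the electronic energy at B3LYP-D3(BJ)/def2-SVP in the gas phase stands at 5.6 kcal/mol above the complex of the two partners; C2-C3 is 2.21 Å long (bond order 0.48), O4-C8 is 1.45 Å long (0.92).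

One caution: the point at 74% of that stretch is not the path's end: its energy stands 32.2 kcal/mol above the minimum at the product end of the path. The step as a whole shows a reaction energy that comes to -26.6 kcal/mol between the minima at the two ends of the path, in electronic energy at B3LYP-D3(BJ)/def2-SVP in the gas phase.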